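In `COC(=O)[C:9]1=[C:6](c2ccc(C#N)cc2)[C@H:2]2O[C@@H:1]1[CH:7]=[CH:5]2>>COC(=O)[C:9]#[C:6]c1ccc(C#N)cc1.o1[cH:2][cH:5][cH:7][cH:1]1`, a methyl ester group sits on C9 and a para-cyanophenyl group on C6, the two carbons of one drawn double bond of the reactant. As drawn, from left to right, this step is a retro-Diels-Alder loss of an alkyne from a 7-oxanorbornadiene to a furan. The reactant has a bicyclic skeleton with C1 and C2 as its bridgeheads. Each bridgehead carries one hydrogen, and a single oxygen atom spans the two of them. Two carbon bridges complete the skeleton. C9 and C6 form the substituted bridge, with C9 bonded to C1 and C6 bonded to C2. C7 and C5 form the unsubstituted bridge, with C7 bonded to C1 and C5 bonded to C2. The second drawn double bond joins C5 and C7, and each of these carbons bears one hydrogen. The six carbons make up a six-membered ring, and the oxygen bridge divides the skeleton into two five-membered rings as well. Two bonds break in this step: C2-C6 and C1-C9. Both are single bonds from a bridgehead to the substituted bridge, and their loss separates the reactant into two molecules. C9-C6 rises to a triple bond, which carries the ester group on C9 and the para-cyanophenyl group on C6. The five-membered ring of the oxygen, C2, C5, C7 and C1 remains as the furan. Drawn with alternating bonds, C2-C5 rises to a double bond, C7-C1 rises to a double bond, and C5-C7 drops to a single bond. Electronic energies in the gas phase, barriers from the reactant at its lowest located minimum; both levels on geometries from B3LYP-D3(BJ)/def2-SVP. This step's barrier reads 35.0 kcal/mol at B3LYP-D3(BJ)/def2-SVP and 32.3 kcal/mol at B3LYP-D3(BJ)/def2-TZVP, a move by -2.7 kcal/mol. The class's own record, 193 steps computed alike: a median move of -1.6 kcal/mol, eight of ten from -2.4 kcal/mol to -1.2 kcal/mol: this step lies under the lower end of that span. For a next step of this class computed alike: add the class's median to the barrier at B3LYP-D3(BJ)/def2-SVP and allow for 0.8 kcal/mol: in eight of ten or more of these steps the sum lay that near the barrier at B3LYP-D3(BJ)/def2-TZVP. This step's own sum, 33.4 kcal/mol, misses its barrier at B3LYP-D3(BJ)/def2-TZVP by 1.1 kcal/mol: more than the allowance; without the median added the miss is 2.7 kcal/mol; this step is itself among the 193 steps counted. With the geometries unchanged, a better level, ωB97M-V/def2-TZVP, gives this step a barrier of 41.8 kcal/mol.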